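`COC[S:9]C.Fc1cc(F)cc([C:1](=[O:3])[O:2][OH:8])c1`

Sulfur S9 of `COC[S:9]C` carries two carbon groups: a methyl group and a methoxymethyl group, whose methylene carbon stands between S9 and the ether oxygen. The partner, `Fc1cc(F)cc([C:1](=[O:3])[O:2][OH:8])c1`, has its peroxy chain on C1. C1 is double-bonded to O3, singly bonded to O2 and joined to a benzene ring, and the two fluorine atoms of that ring stand meta to C1. O2 is linked to O8, and O8 bears H8. Both molecules are neutral as drawn.

What does the whole step look like? As drawn, it is `COC[S:9]C.Fc1cc(F)cc([C:1](=[O:3])[O:2][OH:8])c1>>COC[S@:9](C)=[O:8].Fc1cc(F)cc([C:1]([OH:3])=[O:2])c1`.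

As drawn, from left to right, this step is an oxidation of a sulfide or thiophene at sulfur by a peracid.

Which oxygen does sulfur receive? It receives O8, the outer atom of the peroxy chain. S9-O8 forms and O8-O2 breaks. O8-H8 breaks as well, and O8 keeps neither of its two neighbours from the peracid.

Where does the hydrogen go? H8 ends on O3, where H8-O3 forms. In the drawn peracid, O3 and O8 are linked through O2 and C1.

What becomes of the carbon at the centre of the acid group? O2-C1 rises to a double bond and C1-O3 drops to a single bond. Of the two oxygens on C1, O2 becomes the carbonyl oxygen and O3 the hydroxyl oxygen.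

What is new in the products? The sulfoxide `COC[S@:9](C)=[O:8]` has O8 on S9, with the configuration at sulfur drawn as defined. The carboxylic acid `Fc1cc(F)cc([C:1]([OH:3])=[O:2])c1` has the former H8 on O3.

Electronic energies in the gas phase, barriers from the separated molecules; both levels on geometries from B3LYP-D3(BJ)/def2-SVP. At B3LYP-D3(BJ)/def2-SVP this step's barrier is 3.3 kcal/mol, at B3LYP-D3(BJ)/def2-TZVP 4.3 kcal/mol: a move by +1.0 kcal/mol. Eight of ten of the 68 steps of its class computed alike show a move between -0.5 kcal/mol and +2.1 kcal/mol, with a median of +0.6 kcal/mol: this step lies inside that span. Add the class's median to a barrier at B3LYP-D3(BJ)/def2-SVP: in eight of ten or more of these steps the sum lay within 1.5 kcal/mol of the barrier at B3LYP-D3(BJ)/def2-TZVP; on a next step of the class allow for as much. On this step itself 3.3 kcal/mol with the median added gives 3.9 kcal/mol, 0.4 kcal/mol from the 4.3 kcal/mol at B3LYP-D3(BJ)/def2-TZVP: within that allowance; without the median added the miss is 1.0 kcal/mol; this step is itself among the 68 steps counted.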